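`CC1(C)[C@@H](O)[C@H](n2ccccc2=O)c2cc(Br)ccc2[C:5]1=[O:4].[FeH2:7]<-1<-2(<-[P:2](C(C)C)(C(C)C)CC[NH:6]2CC[P:1]1(C(C)C)C(C)C)<-[C-]#[O+]`

We start at the organic partner, a cyclic ketone whose carbonyl carbon C5 is double-bonded to O4. Its carbocycle is fused to a benzene ring bearing bromine. Going round that ring from C5, we pass a carbon with a pair of methyl groups, then a carbon with a hydroxy group, then a carbon holding a pyridone through its nitrogen. In the drawing this ketone stands as its own molecule beside the iron complex, and here is the whole step:

`CC1(C)[C@@H](O)[C@H](n2ccccc2=O)c2cc(Br)ccc2[C:5]1=[O:4].[FeH2:7]<-1<-2(<-[P:2](C(C)C)(C(C)C)CC[NH:6]2CC[P:1]1(C(C)C)C(C)C)<-[C-]#[O+]>>CC1(C)[C@@H](O)[C@H](n2ccccc2=O)c2cc(Br)ccc2[C@@H:5]1[O-:4].[FeH+:7]<-1<-2(<-[C-]#[O+])<-[P:2](CC[NH:6]1CC[P:1]2(C(C)C)C(C)C)(C(C)C)C(C)C`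

The two drawn molecules make up one complex at the start. Both energies and geometries come from OrbMol v2, a neural network potential. The complex was taken as a singlet throughout. The drawing shows a hydride transfer from iron to a carbonyl carbon, which gives an ion pair.

Let us read the metal. Fe7 carries the hydrides H7a and H7b, and N6 carries H6. The ligands of Fe7 at the start include carbon monoxide and an amine pincer with two diisopropylphosphino arms. Our attention goes to H7b on Fe7, to C5 and O4 of the ketone, and to H6 on N6. As the drawing has it, C5-H7b forms while Fe7-H7b breaks. The end drawing puts a negative charge on O4 and a positive charge on Fe7, and it leaves H6 on N6.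

The drawing leaves us some questions. How far has H7b travelled at the top of the barrier? Has O4 begun to reach H6 by then? What holds H7b at the end, and do the ions part?

No bond lengths are given for the start and the end, as too few were checked. We turn to the saddle point, with H7b first. At the top of the barrier C5-H7b stands at 1.58 Å, and Fe7-H7b is 1.69 Å at the top of the barrier. Now we look at the oxygen and the amine hydrogen. O4···H6 comes to 1.89 Å at the top of the barrier, while N6-H6 is 1.03 Å at the top of the barrier. At the top of the barrier O4-C5 reads 1.25 Å. The remaining metal contacts complete the picture. Fe7-H7a is 1.53 Å at the top of the barrier, and Fe7-N6 is 2.07 Å at the top of the barrier. Fe7-P2 is 2.26 Å at the top of the barrier, and Fe7-P1 reads 2.21 Å at the top of the barrier.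

We come down to the ion pair and answer the last questions. At the end H7b still bridges to Fe7, a contact that is not drawn. At the end H6 is still on N6 and holds O4, and the two ions lie together as a pair.

Now we put energies on the board. OrbMol v2 approximates ωB97M-V/def2-TZVPD; a small network trained at this level on similar steps corrected its electronic energies. The electronic energies contain no zero-point energy, and a hydrogen moves in this step. Energies are gas-phase electronic energy, measured from the first minimum. The step asks a climb of 10.3 kcal/mol to the saddle point. Just one starting conformer and arrangement of the partners was followed. Counted from the start, the final form is 7.1 kcal/mol higher.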